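`O=c1o[cH:6][c:2](C(F)(F)F)[cH:5][cH:8]1.[CH:1]#[CH:9]>>O=C1O[C@@H:6]2[C:2](C(F)(F)F)=[CH:5][C@H:8]1[CH:1]=[CH:9]2`

`O=c1o[cH:6][c:2](C(F)(F)F)[cH:5][cH:8]1.CC(C)(C)[C:1]#[CH:9]>>CC(C)(C)[C:1]1=[CH:9][C@H:6]2OC(=O)[C@@H:8]1[CH:5]=[C:2]2C(F)(F)F`

As drawn, from left to right, either reaction is a Diels-Alder reaction of a 2-pyrone with an alkyne.

The one change: the group on C1 of the alkyne, hydrogen in the hydrogen member and tert-butyl in the tert-butyl member. In the hydrogen member the alkyne is ethyne itself, with a hydrogen on each of C1 and C9. In the tert-butyl member it is a terminal alkyne, with the tert-butyl group on C1 and a hydrogen on C9. The other partner is the same pyrone in both: a six-membered ring of five carbons and one oxygen, with the carbonyl carbon joined to the ring oxygen and to C8, and C6 on the other side of that oxygen. Going round from C6, the ring runs C2, C5, C8. C2 carries a trifluoromethyl group. C6 and C8 are the ends of the diene. In both members two bonds form, C8-C1 and C6-C9, and no bond breaks. C8-C5 and C2-C6 each drop to a single bond, C5-C2 rises to a double bond, and C1-C9 goes from a triple to a double bond. The changed group sits directly on C1, an atom that gains a bond. Each product is a bridged bicyclic lactone with C6 and C8 as bridgeheads, linked by three bridges: the ester unit, C2 and C5 with their double bond, and C1 and C9 with theirs.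

Every barrier below is an electronic energy at B3LYP-D3(BJ)/def2-SVP; one set of geometries, from the gas phase, serves both media; no lower barrier is named where the two lie within 1.0 kcal/mol; either member's barrier starts from the separated molecules.

In the gas phase one finds a barrier of 18.4 kcal/mol for the hydrogen member and of 17.1 kcal/mol for the tert-butyl member: the tert-butyl member has the lower barrier, by 1.3 kcal/mol.

The barriers in a conductor-like polarizable continuum model of acetonitrile are 19.1 kcal/mol for the hydrogen member and 17.8 kcal/mol for the tert-butyl member, a gap of 1.3 kcal/mol with the tert-butyl member as the lower.

The hydrogen member's barrier moves by +0.7 kcal/mol from the gas phase to the conductor-like model of acetonitrile, the tert-butyl member's by +0.7 kcal/mol: taken as the tert-butyl member's barrier less the hydrogen member's, the gap is -1.3 kcal/mol before the change and after, the same to the tenth.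

Taking the counted pairs of the class together, 533 pairs of 315 reactions, a single barrier moves by a median of 1.2 kcal/mol, the gap of a pair by a median of 0.5 kcal/mol, signs left aside; eight of ten gaps stay within 0.9 kcal/mol; among the 344 pairs with a called gap in the gas phase the order is the same in the conductor-like model of acetonitrile for 308, the other way round for none and too close to call for 36; the count takes in this pair too.

With a further pair of the class in view, the gap in the gas phase stands for the gap in the conductor-like model of acetonitrile, give or take 0.9 kcal/mol in eight cases of ten; a barrier by itself moves by 1.2 kcal/mol in the median, at least twice as far as a gap (0.5 kcal/mol); the 0.9 kcal/mol comes from the spread of the gaps' moves and says nothing of the error of the continuum model.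

Worked on this pair: a move of 0.0 kcal/mol, within the allowance of 0.9 kcal/mol; the order of the two holds, with the tert-butyl member the lower in the gas phase as in the conductor-like model of acetonitrile.

How often such an estimate holds was counted on some computed cases of the class; for further cases it may hold less often.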